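`C/[CH:1]=[C:8](\N)C[CH:2](O)[CH:6]=O>>C[CH:1]([CH:6]=O)[C:8]1(N)C[CH:2]1O`

Of the two carbons of the double bond, is the one that bears the amino group most positive at the transition state among the three places on the path?

The reactant `C/[CH:1]=[C:8](\N)C[CH:2](O)[CH:6]=O` is an open chain with an enamine at one side and a hydroxy aldehyde at the other, joined by a methylene group. The product `C[CH:1]([CH:6]=O)[C:8]1(N)C[CH:2]1O` holds a cyclopropane ring that bears the amino and the hydroxy group. C2-C8 forms, C6-C1 forms, and C2-C6 breaks.

In e, and in the order reactant end of the path, transition state, product end, the labelled atoms bear these IAO charges, at B3LYP-D3(BJ)/def2-SVP: C2 0.06, -0.05, 0.08; C6 0.25, 0.19, 0.28; C1 -0.24, -0.16, -0.14; C8 0.11, 0.23, 0.10.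

C8 is the carbon of the double bond that bears the amino group, and C2 is the carbon that bears the hydroxy group, next to the aldehyde; of the three places it is at the transition state that C8 is most positive: by 0.12 e against the reactant end of the path, by 0.13 e against the product end; of the three places it is at the transition state that C2 is most negative: by 0.11 e against the reactant end of the path, by 0.13 e against the product end.

The Wiberg bond orders (IAO basis, at B3LYP-D3(BJ)/def2-SVP) of the bonds that change, again at the reactant end of the path, the transition state and the product end: C2-C8 0.00, 0.20, 0.93; C6-C1 0.00, 0.84, 0.97; C2-C6 0.95, 0.48, 0.00; C8-C1 1.74, 1.04, 0.97.

C6 is the carbon of the aldehyde group, and C1 is the carbon of the double bond that bears the methyl group; of the bonds that form or break, C6-C1, which forms, has come furthest at the transition state, 87% of its change in bond order, and C2-C8, which forms, least, 21%.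

The synchronicity at the transition state is 0.67: it is counted only over the bonds that form or break (C2-C8, C6-C1 and C2-C6), not over those that only change their order, and 1 would mean that all of them have gone through the same share of their change in bond order.

In the mode that belongs to the single imaginary frequency of 515i cm-1 at the transition state, C2-C6 has the largest share of the stretching of the three forming and breaking bonds: 79%.

Added up over the changing bonds that end at one atom, the Wiberg orders at the reactant end of the path, at the transition state and at the product end come to: C8 (C2-C8 and C8-C1): 1.74, 1.24, 1.90, lowest at the transition state; C2 (C2-C8 and C2-C6): 0.95, 0.68, 0.93, lowest at the transition state.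

Where a labelled carbon or hydrogen atom with two or more changing bonds is more positive at the transition state than at either end of the path, the sum of these bonds' orders is lowest at the transition state, by 0.10 or more against both ends, in 84 of every 100 such atoms in the steps computed for this set as this one was, neither lowest nor highest by that much in 15, and highest in 1; C8 belongs to the 84 with the lowest sum at the transition state.

For the passage of the aldehyde group from the hydroxy carbon to the methyl-bearing carbon, with the cyclopropane ring closing in the same step, the calculation gives a 53.3 kcal/mol barrier in electronic energy above the minimum at the reactant end of the path at ωB97M-V/def2-TZVP//B3LYP-D3(BJ)/def2-SVP in the gas phase.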